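Let us start with the bonds on this drawing: `CC(C)[CH:6]=[C:1]=O.COC(=O)OC[CH:8]=[O:7]>>COC(=O)OC[C@H:8]1[C@H:6](C(C)C)[C:1](=O)[O:7]1`. C6-C8 forms, joining the carbon that carries the isopropyl group to the aldehyde carbon. C1-O7 forms, joining the central ketene carbon to the aldehyde oxygen. C6-C1 drops to a single bond, and C8-O7 drops to a single bond. Both of those atom pairs stay bonded in the product. Reading the right-hand side, we see that `COC(=O)OC[C@@H]1OC(=O)[C@H]1C(C)C` carries a four-membered ring of three carbons and one oxygen, with a carbonyl oxygen left on the ring.

As drawn, from left to right, this step is a [2+2] cycloaddition of a ketene with a carbonyl compound to a beta-lactone.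

So what do we want to know at the board? How high is the saddle point between these two ends? From which point on the energy axis do we measure it? And how far does the number move when we keep the geometries and change the method?

We need a convention before we write anything down: unless something else is named, an energy here is an electronic energy at ωB97M-V/def2-TZVP on geometries from B3LYP-D3(BJ)/def2-SVP in the gas phase, and a barrier is counted from the separated molecules. The calculation gives a barrier in electronic energy above the separated molecules at ωB97M-V/def2-TZVP//B3LYP-D3(BJ)/def2-SVP in the gas phase that comes to 21.4 kcal/mol.

Now take the starting point. Two partners offer us two places to stand. From the second of these places, the same saddle point carries a barrier in electronic energy above the complex of the two partners at ωB97M-V/def2-TZVP//B3LYP-D3(BJ)/def2-SVP in the gas phase that comes to 25.3 kcal/mol.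

We can put the same question to the method that made the geometries. There, counted from the complex of the two partners the barrier in electronic energy at B3LYP-D3(BJ)/def2-SVP in the gas phase is 5.9 kcal/mol higher than counted from the separated molecules. One caution: in a basis of this size each partner borrows the other's basis functions once the two are close, which lowers the complex and the transition state by a few kcal/mol against the separated molecules (basis-set superposition).

Let us leave the starting point there and go back to the molecules apart. We hold the saddle point and both minima fixed and change the method alone. Across the methods on our board, the barrier in electronic energy above the separated molecules in the gas phase, always with the saddle point and the minima on both sides as optimised at B3LYP-D3(BJ)/def2-SVP, comes to 16.9 kcal/mol at B3LYP-D3(BJ)/def2-SVP, 20.1 kcal/mol at B3LYP-D3(BJ)/def2-TZVP, 19.8 kcal/mol at M06-2X/6-31G(d), 22.4 kcal/mol at ωB97X-D/6-311+G(d,p) and 21.4 kcal/mol at ωB97M-V/def2-TZVP.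

Each of these can be set against the method that made the geometries. Taking them one at a time, in electronic energy in the gas phase, the change from B3LYP-D3(BJ)/def2-SVP to B3LYP-D3(BJ)/def2-TZVP//B3LYP-D3(BJ)/def2-SVP raises the barrier, counted from the separated molecules, by 3.2 kcal/mol. Next, in electronic energy in the gas phase, the change from B3LYP-D3(BJ)/def2-SVP to M06-2X/6-31G(d)//B3LYP-D3(BJ)/def2-SVP raises the barrier, counted from the separated molecules, by 2.9 kcal/mol. And in electronic energy in the gas phase, the change from B3LYP-D3(BJ)/def2-SVP to ωB97X-D/6-311+G(d,p)//B3LYP-D3(BJ)/def2-SVP raises the barrier, counted from the separated molecules, by 5.5 kcal/mol.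

Where does the step lead, once the ring has closed? The step shows a reaction energy in electronic energy between the minima at the two ends of the path at B3LYP-D3(BJ)/def2-SVP in the gas phase that comes to -32.4 kcal/mol. It also shows a reaction energy in electronic energy between the minima at the two ends of the path at ωB97M-V/def2-TZVP//B3LYP-D3(BJ)/def2-SVP in the gas phase that comes to -33.8 kcal/mol.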